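Start with the groups next to the metal in this step: `CC[C:5]([C@@]1(C)C(=O)c2c1ccc(C)c2OC(C)=O)=[O:3].[IrH+:6]<-1<-2<-3<-4<-5([O:7]CC[NH:4]5C)<-[cH-]5[cH]4[cH]1[cH]3[cH]52>>CC[C@@H:5]([C@@]1(C)C(=O)c2c1ccc(C)c2OC(C)=O)[OH:3].[Ir+:6]1<-2<-3<-4<-5(<-[cH]6[cH]5[cH-]4[cH]3[cH]62)[O:7]CC[N:4]1C`. The ligands on Ir6 at the start include cyclopentadienyl and an amino alkoxide. An arrow in the drawing shows a ligand atom that lends electrons to the metal, and neighbouring carbons with arrows are held side-on as one unit. The charges drawn on the metal and on its ring cancel, and the complex is neutral. OrbMol v2 (a neural network potential) yielded both geometries and energies. An ethylene link joins N4 to O7 in the amino alkoxide; N4 also carries a methyl group and H4, and Ir6 carries H6. The ketone carbon C5 bears O3, an ethyl group and a quaternary ring carbon. What happens here is a transfer of two hydrogens, one from iridium and one from nitrogen, to a carbonyl group. As the drawing has it, C5-H6 and O3-H4 form, and Ir6-H6 and N4-H4 break. At the start and at the end the two molecules form a single complex.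

The forecaster had the drawing, the kind of step, the method and a note on the starting form, and no number. It reasoned that the electron-rich metal made this an outer-sphere, concerted step, with O7 and the cyclopentadienyl ring pushing density onto Ir6 and leaving H6 strongly hydridic. The forecaster judged that H4, held near O3, polarised the carbonyl, and that the strained ring ketone beside C5 withdrew electrons and made C5 more electrophilic. It weighed against this the crowded quaternary centre, which hindered the approach of C5 to the hydride and offset part of the electronic advantage. Counting from a bound start, where H4 was likely already hydrogen-bonded to O3, it reasoned that little attraction was lost on the way to the saddle, and it expected a modest barrier. It expected the hydride to move first at a fairly early saddle, with the proton lagging or nearly in step. It judged that the gain from turning a carbonyl into an alcohol was nearly cancelled by an unsaturated metal, where amido and alkoxide competed for the same empty orbital, and, allowing for some recovery through the new hydroxyl, it committed to a slightly exothermic result.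

OrbMol v2 aims to copy ωB97M-V/def2-TZVPD, and a small network trained at that level on similar steps corrected its electronic energies. Zero-point energy is left out of the electronic energies, and a hydrogen moves in this step. The measure is gas-phase electronic energy, from the starting form. The path climbs to a saddle point 20.1 kcal/mol above the start. The barrier starts from one conformer and arrangement of the partners, and a lower one is not ruled out. On the barrier the forecaster named 9.0 kcal/mol, which is 11.1 kcal/mol too low. The end lies 3.6 kcal/mol above the start. The forecast of -1.0 kcal/mol for end minus start turned out 4.6 kcal/mol too low.

In the first minimum Ir6-H6 is 1.58 Å, at the transition state 1.92 Å. The guess for Ir6-H6 at the transition state, 1.72 Å, came out 0.20 Å too short. C5-H6 moves from 1.20 Å at the transition state to 1.10 Å in the second minimum. For C5-H6 at the saddle point the guess came to 1.60 Å, 0.40 Å too long. In the first minimum N4-H4 is 1.02 Å, at the saddle point 1.18 Å. The angle Ir6-H6-C5 measures 154° in the transition structure, and the angle N4-H4-O3 measures 169° in the transition structure. The hydride still bridges metal and carbon at the saddle point, nearer to carbon, while the proton is on the move. In the second minimum O3-H4 is 0.97 Å. The saddle-point length of O3-H4 is left out, as the method fixes it less well. O3-C5 is 1.21 Å in the first minimum, 1.33 Å in the transition structure and 1.42 Å in the second minimum. Ir6-N4 goes from 2.15 Å in the first minimum to 2.08 Å in the transition structure and to 1.92 Å in the second minimum. Ir6-O7 runs from 2.06 Å through 2.00 Å at the saddle point to 1.98 Å.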